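The forecaster thought of the silicon atom before anything else on seeing the two structures. They are drawn as `CC(C)[N:6]([CH:4]=[O:9])[Si:7](C)(C)C>>CC(C)/[N:6]=[CH:4]/[O:9][Si:7](C)(C)C`. As drawn, from left to right, this step is a 1,3-shift of a silyl group from nitrogen to oxygen. In the reactant the trimethylsilyl group stands on N6, which also bears the isopropyl group and the formyl carbon C4. In the product the same group stands on O9, and N6 is joined to C4 by a double bond. So Si7-N6 breaks and Si7-O9 forms, while N6-C4 rises to a double bond and C4-O9 drops to a single bond. Nothing else in the molecule changes its connections: the isopropyl group and the three methyl groups on silicon stay as drawn.

The forecaster pictured a single cyclic transition state with silicon bridged between nitrogen and oxygen. The forecaster reasoned that silicon would readily expand its coordination and that it could therefore hold both partners at once. Both partial bonds should be long and still substantially bonding. Each should be stretched beyond a normal single bond. The oxygen side was expected to be slightly the shorter of the two, because silicon-oxygen bonds were thought to be intrinsically shorter and stronger. The forecaster judged the whole step to be close to thermoneutral, so the transition state should lie close to midway between the two ends. The forecaster argued that the cost would come from closing the ring and from the partial loss of amide conjugation. Those two items should fix the barrier.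

Three questions stand open at this point: how high the barrier is, how long the two silicon bonds are at the transition state, and where that transition state lies on the path.

The calculation locates a transition state for this shift, and it carries a single imaginary frequency of 193i cm-1. The path runs in one stage. Energies come next. What follows is electronic energy at ωB97M-V/def2-TZVP on geometries from B3LYP-D3(BJ)/def2-SVP in the gas phase wherever nothing else is named, with each barrier counted from the reactant at its lowest located minimum. For this shift the calculation gives a 17.0 kcal/mol barrier in electronic energy above the reactant at its lowest located minimum at ωB97M-V/def2-TZVP//B3LYP-D3(BJ)/def2-SVP in the gas phase. The blind forecast of 26.0 kcal/mol for the barrier in electronic energy above the reactant at its lowest located minimum at ωB97M-V/def2-TZVP//B3LYP-D3(BJ)/def2-SVP in the gas phase was 9.0 kcal/mol too high. Comparing the two sides of the drawing, the calculation arrives at a -0.7 kcal/mol reaction energy in electronic energy between the separate, relaxed molecules of the two sides at ωB97M-V/def2-TZVP//B3LYP-D3(BJ)/def2-SVP in the gas phase.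

Now the geometry at the silicon atom, beginning on the nitrogen side. The optimised reactant has Si7-N6 measuring 1.82 Å at the reactant end of the path. Along the path that bond reaches Si7-N6 measuring 2.10 Å at the transition state. The forecast of 2.08 Å for Si7-N6 was 0.02 Å too short, which counts as a hit. On the oxygen side, the same structure has Si7-O9 measuring 2.00 Å. The forecast of 2.02 Å for Si7-O9 was 0.02 Å too long, which counts as a hit. The path closes with Si7-O9 measuring 1.73 Å at the product end of the path. The motion over the barrier involves both contacts: Si7-O9 makes up 55% of the stretching of the two forming and breaking bonds in the imaginary mode, and Si7-N6 makes up 45% of the stretching of the two forming and breaking bonds in the imaginary mode.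

By bond order is meant the Wiberg bond order in the IAO basis, by charge the IAO charge, at B3LYP-D3(BJ)/def2-SVP. Charges can be taken atom by atom, each at the two points of the path. Silicon has a charge of 1.18 e on Si7 at the reactant end of the path and a charge of 1.20 e on Si7 at the transition state. Nitrogen carries a charge of -0.44 e on N6 at the reactant end of the path and a charge of -0.36 e on N6 at the transition state. Oxygen carries a charge of -0.48 e on O9 at the reactant end of the path and a charge of -0.52 e on O9 at the transition state.

The bonds at the transition state itself come next. Around silicon the calculation has Si7-O9 with a bond order of 0.40 and Si7-N6 with a bond order of 0.43. The two bonds to C4 show N6-C4 with a bond order of 1.58 and C4-O9 with a bond order of 1.34. How far each silicon bond has come can be put in one figure per bond. Si7-O9 has covered 56% of the way to its product bond order, and Si7-N6 has covered 44% of the way to its product bond order. For the pair, the two forming and breaking bonds have made 50% of their change in bond order on average. As to where the transition state lies along the path, the blind forecast that the transition state would be central holds: the transition state is central.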